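Groups first, straight off the drawing of the step: `C/[N:8]=[N+:4](\C)[N-:1]C(=O)CC#N.CO[C:6]#[CH:3]>>CO[C:6]1=[CH:3][N:1](C(=O)CC#N)[N:4](C)[N:8]1C`. As drawn, from left to right, this step is a 1,3-dipolar cycloaddition of an azimine to an alkyne.

One molecule, `C/[N:8]=[N+:4](\C)[N-:1]C(=O)CC#N`, is built on a chain of three nitrogens. N8, at one end, carries a methyl group and is double-bonded to the middle nitrogen, N4, which has a methyl group of its own and the formal plus charge. N1, at the other end, has the formal minus charge and carries a cyanoacetyl group: its carbonyl carbon is bonded directly to N1, and a methylene link leads out to the cyano group. The other molecule, `[CH:3]#[C:6]OC`, is methoxyacetylene, a terminal alkyne with the methoxy oxygen on C6 and a hydrogen on C3.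

On the right stands one neutral molecule, `CO[C:6]1=[CH:3][N:1](C(=O)CC#N)[N:4](C)[N:8]1C`, with a five-membered ring of three nitrogens and two carbons. Two bonds are new. N8-C6 puts the methoxy-bearing carbon on the methyl-bearing end of the chain, and N1-C3 puts the hydrogen-bearing carbon on the acylated end. N8-N4 drops to a single bond. C6-C3, triple on the left, is a double bond on the right. The formal charges on N4 and N1 are gone from the drawing, and each ring nitrogen has three single bonds.

Both reaction energies are taken between the separate, relaxed molecules of the two sides, the reactant side's energy being taken off the product side's; the level is B3LYP-D3(BJ)/def2-SVP in the gas phase, for geometries and harmonic frequencies too; the class is one in which two molecules become one. The electronic reaction energy of this step, -71.2 kcal/mol, becomes -66.7 kcal/mol with zero-point energy: the correction amounts to +4.5 kcal/mol. Every vibration keeps some energy even at absolute zero, its zero-point energy; two molecules end as one, so free motion has turned into further vibrations, and the product side holds more zero-point energy. Over 22,029 computed steps of every class in which two molecules become one (up to 28 non-hydrogen atoms), the middle one of the corrections is +4.5 kcal/mol; four in five stay between +3.4 kcal/mol and +5.6 kcal/mol; a step of an unknown class can go by this: add 4.5 kcal/mol to its electronic reaction energy, give or take 1.1 kcal/mol. That count is mostly of cycloadditions, though, and a whole class of any kind can lie outside its margin. In this one class 413 steps are counted: median correction +4.1 kcal/mol, four fifths of them between +3.6 kcal/mol and +4.5 kcal/mol; this step lies at the upper end of that range. The reaction energy with zero-point energy of a further step of this class is estimated by its electronic reaction energy plus 4.1 kcal/mol, the margin being 0.5 kcal/mol, as far as that range reaches from the median; what the margin covers is the correction's spread, not the error of a reaction energy. For this step the coarser estimate, -66.7 kcal/mol, meets the computed value to the tenth. With the class's median instead, -71.2 kcal/mol plus 4.1 kcal/mol makes -67.1 kcal/mol, 0.4 kcal/mol away from the computed -66.7 kcal/mol, inside the class's margin of 0.5 kcal/mol; the nearer estimate is the coarser one.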